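From the drawn structures `COc1ccc(CNC(=O)Nc2nc3ccc(C(=O)[C:2]#[CH:1])cc3s2)cc1.COc1ccc([N:7]=[N+:3]=[N-:5])cc1>>COc1ccc(CNC(=O)Nc2nc3ccc(C(=O)[c:2]4[cH:1][n:5][n:3][n:7]4-c4ccc(OC)cc4)cc3s2)cc1`, how high is the barrier of this step and how long are C1-N5 and C2-N7 in the transition structure?

The drawing shows a cycloaddition of an azide to a terminal alkyne that gives the 1,5-triazole. In the substrate the triple bond C1-C2 carries a hydrogen on C1 and the ketone carbon on C2. In the anisyl azide N7 bears the methoxyphenyl ring, N3 stands in the middle of the azide chain, and N5 is the terminal nitrogen. In the product C1-N5 and C2-N7 are new bonds of the triazole ring, with the methoxyphenyl ring on N7 and the ketone on C2.

The answer begins with a forecast. The forecaster saw the structures, the bonds that change, the method and what was asked, but no number. The forecaster reasoned that the ketone would polarise the triple bond and would lower the alkyne's acceptor orbital. It reasoned that the methoxyphenyl group would raise the azide's donor level, so the cycloaddition should be somewhat easier than with an unactivated alkyne. The forecaster judged this orientation a less than ideal polar match because the more nucleophilic substituted nitrogen would be directed at the acyl-bearing carbon. The forecaster expected the barrier to pay for bending both the azide and the alkyne. It also expected a cost for giving up the attractions between the two large aromatic partners. The forecaster reasoned that bond formation should go furthest between the terminal nitrogen N5 and the electrophilic unsubstituted carbon C1. The forecaster expected C2-N7 to be the longer distance because both of its atoms would carry substituents and C2 would be the less electrophilic alkyne carbon.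

Now the calculation. Behind both geometries and energies stands OrbMol v2, which is a neural network potential. The potential imitates ωB97M-V/def2-TZVPD. A small network trained on like steps at the potential's target DFT level corrected both geometries and energies. Gas-phase electronic energy is meant, counted from the complex of both partners.

For the step as a whole the calculation shows an energy change of -62.8 kcal/mol between the minima at either end. This step has a barrier of 23.5 kcal/mol. The blind forecast of 21.0 kcal/mol for the barrier ended up 2.5 kcal/mol too low. Only one starting arrangement and conformer of the partners was followed.

The bonds come next. GFN2-xTB yielded charges and Wiberg bond orders. The two forming bonds appear as C1-N5 with a bond order of 0.34 in the transition state and C2-N7 with a bond order of 0.22. Beside them stand C1-C2 with a bond order of 2.50 and N3-N5 with a bond order of 2.04.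

The distances remain. The product has C1-N5 of length 1.35 Å at the end of the path and a C2-N7 distance of 1.37 Å at the product end. The optimised transition state has a C1-N5 distance of 2.02 Å. The forecast of 2.00 Å for C1-N5 ended up 0.02 Å too short. The other forming bond shows C2-N7 at 2.20 Å in the transition state. The forecast of 2.35 Å for C2-N7 came out 0.15 Å too long.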